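What could the forecaster see? It had the structures, the bonds that change, the level and the medium. It had no number from the calculation. I start where it started, with the step as drawn: `CCOC(=O)[C@H]1[C@H](c2cccs2)[N:8](CCC[CH2:3][Br:2])[C@@H](c2cccs2)[C@@H](C(=O)c2ccc(Cl)cc2)S1(=O)=O>>CCOC(=O)[C@H]1[C@H](c2cccs2)[N+:8]2(CCC[CH2:3]2)[C@@H](c2cccs2)[C@@H](C(=O)c2ccc(Cl)cc2)S1(=O)=O.[Br-:2]`

As drawn, the step is a displacement of bromide by an amine of the same chain, which closes a ring.

I read the drawing. The ring of the reactant holds six atoms, sulfur among them. That sulfur carries two oxygens. N8 bears a chain of four carbons, and C3 at the far end of that chain carries Br2. N8-C3 forms. C3-Br2 breaks. The product has a second ring of five atoms, and its nitrogen carries a positive charge. Bromide is the other product.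

Now the forecaster's reasoning, which I keep apart from my own reading. The forecaster reasoned that a neutral molecule gives an ion pair here, so the separation of charge should make the barrier high. It thought the closure of a five-membered ring would be favourable. It argued that the nearby sulfone, ester and ketone groups would weaken N8 as a nucleophile. It expected a large polarisable molecule to help with the developing charge. The forecaster pictured bromide leaning toward acidic hydrogens on the ring and the chain, and it judged that these contacts should offset part of the cost.

For the lengths, the forecaster reasoned that charge separation would demand a strongly stretched bond to bromine. It expected the bond from nitrogen to carbon to be fairly advanced but clearly longer than a finished one. It thought the surroundings of N8 would keep that bond from getting too short.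

Now the calculation. OrbMol v2 (a neural network potential) gave both energies and geometries. Counting starts at the starting minimum, with gas-phase electronic energy, unless noted.

How high is the step? I get a 29.8 kcal/mol barrier. The blind guess of 28.0 kcal/mol for the barrier came out 1.8 kcal/mol too low. For the products, I note an 8.0 kcal/mol reaction energy, from the first minimum to the last, the products staying together as an ion pair. The barrier rests on a single initial conformer.

Next, how far have the two bonds come at the saddle point? Wiberg bond orders were taken from GFN2-xTB. There I read a bond order of 0.35 for N8-C3 at the saddle point and a bond order of 0.52 for C3-Br2.

Then the lengths, beginning with the bond that forms. The product has an N8-C3 length of 1.53 Å at the path's end. The saddle point has N8-C3 of length 1.99 Å in the transition state. The guess of 2.02 Å for N8-C3 came out 0.03 Å too long.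

I turn to the bond that breaks. The reactant has C3-Br2 of length 1.96 Å at the path's reactant end. The saddle point shows C3-Br2 at 2.55 Å at the saddle point. The guess of 2.58 Å for C3-Br2 lay 0.03 Å too long. The potential approximates ωB97M-V with def2-TZVPD. The uphill reaction energy belongs to the gas phase. A polar solvent stabilises the ammonium and bromide ions, and there such a ring closure runs downhill.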